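Two of the reacting carbons are carbonyl carbons: one in a ring ketone, flanked by a carbon with two methyl groups on one side and a methylene on the other, and one in an aldehyde, bearing a methyl group and its own hydrogen: `CC1(C)C[CH2:8][C:4]1=O.C[CH:1]=O>>CC(C)(C[CH2:8][C:1](C)=O)[CH:4]=O`. The class of this step gathers steps that start from two molecules, drawn from a public data set and recomputed alike, in each of which, as here, a carbon-carbon bond forms, a carbon-hydrogen bond forms, a carbon-carbon bond breaks and a carbon-hydrogen bond breaks. The sorting looks at the changing bonds and at which of them share an atom, at nothing beyond in the molecules; the members hold up to 10 non-hydrogen atoms.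

The ketone is a cyclobutanone, a ring of four carbons, and the aldehyde is acetaldehyde. Labels to keep straight: C4 is the ketone's carbonyl carbon, C8 the ring methylene bonded to it, C1 the aldehyde's carbonyl carbon, H1 the hydrogen on C1. C8 has two hydrogens, and its remaining ring neighbour is the other methylene, which joins the methyl-bearing carbon. Four bonds change in this one step. C8-C4 breaks, which opens the ring, and C1-H1 breaks at the aldehyde carbon. C4-H1 forms, which puts the hydrogen on the old ketone carbon, and C8-C1 forms, which joins the ring methylene to the old aldehyde carbon. At the saddle point the reacting atoms C4, H1, C1 and C8 make a ring of four atoms. What is new in the product: C4 is an aldehyde carbon bearing the former H1, C1 is a ketone carbon bearing C8 and its methyl group, and three carbons lie between those two carbonyl carbons in an open chain.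

Counted from the separated molecules: electronic energies, gas phase, geometries from B3LYP-D3(BJ)/def2-SVP throughout. +1.2 kcal/mol: by so much this step's barrier moves from M06-2X/def2-TZVP, 66.6 kcal/mol, to ωB97M-V/def2-TZVP, 67.8 kcal/mol. Its class, 86 steps computed alike, has a median of +1.5 kcal/mol for that change, with eight of ten from +0.8 kcal/mol to +1.9 kcal/mol: this step lies inside that span. Take the barrier at M06-2X/def2-TZVP of a next step computed alike and add the median of its class; the barrier at ωB97M-V/def2-TZVP should lie within 0.7 kcal/mol of that: eight of ten or more of the counted steps lay inside. If nothing is added, this step's barrier at M06-2X/def2-TZVP is 1.2 kcal/mol off the one at ωB97M-V/def2-TZVP; once the median is added the distance is 0.3 kcal/mol (the sum: 68.1 kcal/mol): within the allowance. The 86 steps counted include this step.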